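`C=[C:5](C)[C:4](=[O:7])[C:1](=O)O`

C1-C5 has to form, and C4-C1 and C4-C5 have to break, in `C=[C:5](C)[C:4](=[O:7])[C:1](=O)O>>[O+:7]#[C-:4].C=[C:5](C)[C:1](=O)O`. In this step, as in every member of its class, a carbon-carbon bond forms, two carbon-carbon bonds break and a carbon-oxygen double bond becomes a triple bond; the members are steps that start from one molecule, all from two public data sets and recomputed here. For the class it counts which bonds change and which of them share an atom, nothing else in the molecule; no member has more than 10 non-hydrogen atoms.

What is the starting molecule? It is an alpha-keto acid with five carbons and three oxygens, drawn as one open chain with a branch. C4 is the ketone carbon: it carries O7 by a double bond and has C1 and C5 as its two carbon neighbours. C1 is the carboxylic acid carbon, bearing a carbonyl oxygen and a hydroxyl group, and C4 is its one carbon neighbour. C5 is an alkene carbon, with a double bond to a methylene end, a single bond to a methyl group and a single bond to C4.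

What becomes of C4? C4-C1 breaks and C4-C5 breaks, and O7 is the one partner C4 has in the product. That pair is carbon monoxide, drawn with a triple bond, a formal negative charge on C4 and a formal positive charge on O7.

What becomes of C1 and C5? C1-C5 forms, and C5 now bears the acid carbon directly. This second product is methacrylic acid.

Which atoms make up the ring at the saddle point? C1, C4 and C5 form a three-membered ring there, and O7 lies outside it.

Measured from the minimum at the reactant end of the path, the two barriers share one level, B3LYP-D3(BJ)/def2-SVP in the gas phase, which also gave geometries and harmonic frequencies; in this class one molecule passes through the saddle point. Zero-point energy is what a molecule's vibrations keep at absolute zero; a barrier takes in its change from starting point to saddle point. With zero-point energy the barrier of this step reads 68.6 kcal/mol, in electronic energy 71.7 kcal/mol: they differ by the correction, -3.1 kcal/mol.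

The class is counted over 36 steps: their median correction is -3.2 kcal/mol, and four in five of them fall between -4.1 kcal/mol and -2.7 kcal/mol; the step told here lies inside that range. To estimate a further step of this class, take 3.2 kcal/mol off its electronic barrier and expect to be within 0.9 kcal/mol, as for at least four in five counted steps. What the median correction gives here, 68.5 kcal/mol, misses the computed 68.6 kcal/mol by 0.1 kcal/mol: inside the margin.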